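`C[C:9]1=[CH:4][CH2:6][S:5](=O)(=O)[CH2:10][CH:2]=[C:8]1C(F)(F)F`

Two oxygen atoms sit on the sulfur S5 of `C[C:9]1=[CH:4][CH2:6][S:5](=O)(=O)[CH2:10][CH:2]=[C:8]1C(F)(F)F`, and the methylene carbons C6 and C10 flank it. The ring of this molecule has seven members, six carbons and one sulfur. The whole step as drawn is `C[C:9]1=[CH:4][CH2:6][S:5](=O)(=O)[CH2:10][CH:2]=[C:8]1C(F)(F)F>>C/[C:9]([CH:4]=[CH2:6])=[C:8](\C(F)(F)F)[CH:2]=[CH2:10].O=[S:5]=O`. The step drawn here, read from left to right, is a cheletropic loss of sulfur dioxide from a 2,7-dihydrothiepine 1,1-dioxide to a hexa-1,3,5-triene whose middle double bond is cis along the chain. In the triene that forms, the chain runs cis through the middle double bond, so the two other groups on that bond, one of them a methyl group, stand cis to each other; whether the bond is labelled E or Z depends only on the priority ranks of its groups. On the reactant side, C4 is joined by a double bond to C9, which bears a methyl group, and C2 by a double bond to C8, which bears a trifluoromethyl group. C4 and C2 each carry one hydrogen, and a single bond links C9 to C8. The product side holds two molecules: the open-chain triene `C/[C:9]([CH:4]=[CH2:6])=[C:8](\C(F)(F)F)[CH:2]=[CH2:10]` and sulfur dioxide, `O=[S:5]=O`. The bonds C6-S5 and C10-S5 break, and S5 departs with both of its oxygen atoms. No bond forms between atoms unbonded in the reactant. C6-C4 rises to a double bond, C9-C8 rises to a double bond, and C2-C10 rises to a double bond. C4-C9 drops to a single bond, and C8-C2 drops to a single bond. In the triene, C6 and C10 stand at the two ends of the chain, each with two hydrogens. One set of geometries, optimised at B3LYP-D3(BJ)/def2-SVP, serves both levels; a reaction energy is the difference between the separate, relaxed molecules of the two sides; the comparison is of electronic energies in the gas phase. The reaction energy of this step is 19.4 kcal/mol at B3LYP-D3(BJ)/def2-SVP, 23.1 kcal/mol at B3LYP-D3(BJ)/def2-TZVP: the reaction energy shifts by +3.7 kcal/mol. Among the 137 steps counted for this class, the same change of level shifts the reaction energy by +3.2 kcal/mol in the median, by +1.7 kcal/mol to +3.9 kcal/mol in eight of ten; among those counted, this step lies inside that span. Given a further step of the class, add 3.2 kcal/mol to its reaction energy at B3LYP-D3(BJ)/def2-SVP to estimate the one at B3LYP-D3(BJ)/def2-TZVP, give or take 1.5 kcal/mol, that span's farthest reach from its median; it is the shift's spread that the margin measures: how near either level comes to the true value is another matter. Applied to this step, the rule turns 19.4 kcal/mol into 22.6 kcal/mol (plus 3.2 kcal/mol); at B3LYP-D3(BJ)/def2-TZVP the calculation gives 23.1 kcal/mol, a gap of 0.5 kcal/mol, inside the margin.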